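Joined rings are your question, and we begin with the rings themselves. In `c1c2[c:1](Br)[c:2]([n:7]([CH3:6])c(=O)c2cc(c1)C)-[c:5]1[cH:3]ccc[c:8]1[O:4]COC`, molecule A, a benzene ring is tied by the single bond C5-C2 to the nitrogen-bearing ring of an isoquinolone, whose fused benzene ring carries a methyl group. In `N(C(=O)Nc1cc[c:15]([c:12](-[c:16]2[c:9](cn[n:11]2[CH3:13])Br)[cH:10]1)[O:14]C(C)C)c1ccc(cc1)Cl`, molecule B, a benzene ring is tied by the single bond C12-C16 to a pyrazole ring, and that benzene ring also carries a urea ending in a chlorophenyl ring. The step, each time, is the passage of two linked aromatic rings through a common plane. Both drawings share one pattern at the joint: the benzene ring offers an ether oxygen on one side and a hydrogen on the other, while the partner ring offers a bromine on one side and a methylated nitrogen on the other. The differences there lie in the partner ring, which holds a carbonyl carbon beside N7 in molecule A and is a pyrazole in molecule B, and in the ether group, methoxymethyl in molecule A and isopropyl in molecule B. The neural network potential OrbMol v2 produced both geometries and energies. Take the turn at C5-C2 first. Next to the axis of molecule A, C1 bears a bromine, N7 bears a methyl group, C8 bears an ether oxygen and C3 bears a hydrogen. In the flat form of molecule A C8 lines up with N7, and C3 with C1. In the form it leaves the angle between the two ring planes of molecule A is about 80°, at the saddle point 10°, in the form it reaches about 80°. Where C8 of molecule A passes N7, the nearest approach is O4···H6 at 2.32 Å. The potential mimics ωB97M-V/def2-TZVPD. Now take the turn at C12-C16. Of the four atoms beside the axis of molecule B, C10 bears a hydrogen, C15 bears an ether oxygen, N11 bears a methyl group and C9 bears a bromine. At the saddle point C15 of molecule B faces N11 and C10 faces C9. At the saddle point the twist about C12-C16 of molecule B comes to 1°; it is about 60° in the form it leaves and about 60° in the form it reaches. Where C15 of molecule B passes N11, O14···H13 closes to 2.31 Å in the transition structure. The zero is the starting minimum, in gas-phase electronic energy. The energy profiles give a climb of 32.9 kcal/mol to the saddle point for molecule A and a climb of 17.0 kcal/mol to the saddle point for molecule B. One starting conformer of each molecule was followed. The end minus the start of molecule A comes to 0.3 kcal/mol, and the two count as level. The end of molecule B lies at 0.2 kcal/mol against the start, which counts as level. Each molecule has one located saddle point here, and more may exist. Now set the climbs side by side. Molecule B passes over a barrier 15.9 kcal/mol lower than that of molecule A. Keep the drawings in view as you read that figure, with the pyrazole ring and isopropyl group on one side and the isoquinolone and methoxymethyl group on the other. These are different molecules, so a gap in barrier need not come from the axis alone.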